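Which bonds are made and broken, and between which named atoms, in the step `c1cc([N:10]=[C:8]=[N:7]c2ccoc2)co1.C[C:4](=[O:9])[OH:6]>>C[C:4]([O:9]/[C:8]([NH:10]c1ccoc1)=[N:7]\c1ccoc1)=[O:6]`?

Two bonds have to be made, N10-H6 and C8-O9, and one has to be broken, O6-H6. As drawn, from left to right, this step is an addition of a carboxylic acid to a carbodiimide over a ring of six, giving the O-acylisourea.

The left side holds two molecules. One is a carbodiimide with C8 as its central carbon; its two nitrogens are N10 and N7, and each carries a furan ring, attached through a ring carbon that has no bond to the ring oxygen. The other is acetic acid, whose carboxyl carbon C4 bears a methyl group; O9 is its carbonyl oxygen, and O6 is its hydroxyl oxygen, which holds H6.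

The right side holds one molecule, in which the two partners are joined through the new bond C8-O9. The former H6 stands on N10 in this molecule, and O6 carries no hydrogen. N10 therefore bears a hydrogen and a furan ring as well as its bond to C8, and N10-C8 drops to a single bond. The two oxygens of the acid exchange their roles: O9-C4 drops to a single bond, and C4-O6 rises to a double bond, which makes O6 the carbonyl oxygen of the product. O9 is the bridging oxygen between C4 and C8. The acetyl unit, C4 with its methyl group, stands on O9. No formal charge is drawn on any atom on either side.

Both reaction energies are differences between the separate, relaxed molecules of the two sides, product side less reactant side; in this class two molecules become one; geometries, harmonic frequencies and energies are all computed at B3LYP-D3(BJ)/def2-SVP in the gas phase. This step's reaction energy: -21.6 kcal/mol in electronic energy, -19.1 kcal/mol with zero-point energy; the correction is +2.5 kcal/mol. The correction is a change in zero-point energy, the energy that every vibration keeps even at absolute zero: two molecules end as one, so free motion has turned into further vibrations, and the product side holds more zero-point energy. Over 22,029 computed steps of every class in which two molecules become one (up to 28 non-hydrogen atoms), the correction has a median of +4.5 kcal/mol, and four in five lie between +3.4 kcal/mol and +5.6 kcal/mol; for a similar step of a class not counted here: add 4.5 kcal/mol to its electronic reaction energy; margin 1.1 kcal/mol. That count is mostly of cycloadditions, though, and a whole class of any kind can lie outside its margin. In this one class 49 steps are counted: median correction +2.6 kcal/mol, four fifths of them between +2.4 kcal/mol and +2.9 kcal/mol; the step told here stands inside that range. To estimate the reaction energy with zero-point energy of a further step of this class, add 2.6 kcal/mol to its electronic reaction energy and allow 0.3 kcal/mol (how far that range reaches from its median); what the margin covers is the correction's spread, not the error of a reaction energy. The coarser rule, worked on this step, gives -17.1 kcal/mol where the calculation has -19.1 kcal/mol: 2.0 kcal/mol apart, outside the coarser rule's margin of 1.1 kcal/mol. By the class's median, -21.6 kcal/mol plus 2.6 kcal/mol, the estimate for this step is -19.0 kcal/mol: a gap of 0.1 kcal/mol to the computed -19.1 kcal/mol, inside the class's margin of 0.3 kcal/mol; of the two the class's rule lands nearer.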